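`[H]/N=C/[NH:5][CH:9]=O`

H5-H9 has to be made, and C9-H9 and N5-H5 have to be broken, in `[H]/N=C/[NH:5][CH:9]=O>>[H][H].[H]/N=C/[N:5]=[C:9]=O`. Its class: steps of two public data sets, computed anew, in which bonds between the same elements form, break and change their order in the same pattern. The reactant `[H]/N=C/[NH:5][CH:9]=O` is an open chain of five heavy atoms with no formal charge on any atom. One end of the chain is an imine nitrogen bearing one hydrogen. This nitrogen is doubly bonded to a carbon that bears one hydrogen of its own and is joined by a single bond to N5. N5 has three single bonds: to that carbon, to H5 and to C9. C9 is the carbon of a formyl group, and its three neighbours are N5, H9 and a doubly bonded oxygen. The two hydrogens that react therefore stand on neighbouring atoms, and the bond between those atoms, N5-C9, is itself part of the change. No second reactant takes part: one molecule gives two products. In the bond count, two bonds break and one bond forms, and N5-C9 counts in neither, for it rises to a double bond. At the transition state the reacting atoms N5, C9, H9 and H5 form a ring of four atoms. H9 and H5 end up joined to each other as `[H][H]`. The other product, `[H]/N=C/[N:5]=[C:9]=O`, carries a new isocyanate group: N5 now bears no hydrogen, and C9 bears no hydrogen and has double bonds to N5 and to oxygen. The imine unit at the far end of the chain is drawn alike on both sides of the reaction. Both barriers are electronic energies in the gas phase, counted from the minimum at the reactant end of the path, on geometries from B3LYP-D3(BJ)/def2-SVP. 90.6 kcal/mol at M06-2X/def2-TZVP, 89.0 kcal/mol at ωB97M-V/def2-TZVP: this step's barrier moves by -1.6 kcal/mol between the two. That move has a median of -1.1 kcal/mol in its class (52 steps computed alike) and runs from -1.6 kcal/mol to -0.6 kcal/mol in eight of ten: this step lies at the lower edge of that span. In eight of ten or more of these steps the class's median, added to the barrier at M06-2X/def2-TZVP, gave the barrier at ωB97M-V/def2-TZVP to within 0.5 kcal/mol: on a next step of the class computed alike allow for that much. This step's own sum, 89.5 kcal/mol, misses its barrier at ωB97M-V/def2-TZVP by 0.5 kcal/mol: within the allowance; taken as it is, the barrier at M06-2X/def2-TZVP misses that at ωB97M-V/def2-TZVP by 1.6 kcal/mol; this step is one of the 52 steps counted.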